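How high is the climb from this open chain to its ring?

The step as drawn: `CC(=O)OC[C:7]#[N+:2][CH-:6][C:5](C(C)(C)C)=[O:4]>>CC(=O)OC[c:7]1[n:2][cH:6][c:5](C(C)(C)C)[o:4]1`.

As drawn, from left to right, this step is a ring closure of a C-acyl nitrile ylide to an oxazole.

Reading the left side: C7 carries the acetoxymethyl group and is drawn triple to N2. N2 has a formal plus, and the neighbouring C6 has a formal minus and one hydrogen. C6 is joined to C5, which holds O4 as a carbonyl oxygen and carries the tert-butyl group. The product is a five-membered ring. Its atoms are C7, N2, C6, C5 and O4, and neither formal charge remains.

One bond is drawn as forming, C7-O4, and nothing is drawn as breaking. The rest is redistribution inside the chain: C7-N2, C5-O4 and C6-C5 all end up as ring bonds.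

Questions for myself. How far apart are O4 and C7 at the transition state? How much of the new bond exists there? Have the three chain bonds moved yet? And do the two atoms that meet change in charge?

Distance comes straight from the computed path, with C7-O4 measuring 2.45 Å at the transition state, then C7-O4 measuring 1.36 Å at the product end of the path.

Note on terms: by bond order is meant the Wiberg bond order in the IAO basis, by charge the IAO charge, at B3LYP-D3(BJ)/def2-SVP.

The new bond carries a bond order of 0.18 for C7-O4 at the transition state, and C7-O4 stands at 11% of its change in bond order. The chain bonds show a bond order of 2.09 for C7-N2, a bond order of 1.67 for C5-O4 and a bond order of 1.16 for C6-C5. Placing the saddle point along the path: the transition state is early.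

Now the two atoms that meet. The carbon end has a charge of 0.03 e on C7 at the reactant end of the path, and next a charge of 0.11 e on C7 at the transition state. The oxygen end has a charge of -0.45 e on O4 at the reactant end of the path, and next a charge of -0.46 e on O4 at the transition state.

Back to the opening question, and to energies. The setting, unless another is named: electronic energy, ωB97M-V/def2-TZVP//B3LYP-D3(BJ)/def2-SVP, the gas phase, with a barrier measured from the reactant at its lowest located minimum.

The climb comes out as a 1.9 kcal/mol barrier at ωB97M-V/def2-TZVP//B3LYP-D3(BJ)/def2-SVP in the gas phase, in electronic energy, above the reactant at its lowest located minimum.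

The step ends with a reaction energy of -47.6 kcal/mol at ωB97M-V/def2-TZVP//B3LYP-D3(BJ)/def2-SVP in the gas phase, in electronic energy, between the reactant and the product, each at its lowest located minimum.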